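How far does the barrier for the addition of `[CH2:11]=[CH:4]CCC` to `C[c:7]1[n:6][n:2][cH:8][n:9][n:3]1` differ from level to level?

In the ring of `C[c:7]1[n:6][n:2][cH:8][n:9][n:3]1`, C7 carries a methyl group and C8 carries a hydrogen. Each of these two carbons stands between two ring nitrogens: N3 and N6 on C7, N2 and N9 on C8. In `[CH2:11]=[CH:4]CCC`, C4 carries a propyl chain and C11 is the methylene end of the double bond. The drawn product `CCC[C@H:4]1[CH2:11][C@H:8]2[N:2]=[N:6][C@:7]1(C)[N:3]=[N:9]2` has the carbon with the methyl group joined to the carbon with the propyl chain, and the ring carbon with the hydrogen joined to the methylene end. Two bonds form: C7-C4 forms and C8-C11 forms. C4-C11 drops to a single bond. N3-N9 rises to a double bond, and N6-N2 rises to a double bond. C7-N3, C7-N6, N2-C8 and N9-C8 each drop to a single bond.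

The saddle point and the minima on both sides were optimised at B3LYP-D3(BJ)/def2-SVP in the gas phase, and every other level here is a single point on those geometries. Three questions stay open. What does each other level do to the barrier? How high is the barrier at each level? What reaction energy does each level give?

For all that comes now, energies are given in electronic energy at B3LYP-D3(BJ)/def2-SVP in the gas phase, unless something else is named, and a barrier is counted from the separated molecules.

The shifts come next, one level at a time. Beginning on the basis set of the optimisation, going from B3LYP-D3(BJ)/def2-SVP to B3LYP/def2-SVP//B3LYP-D3(BJ)/def2-SVP, in electronic energy in the gas phase, raises the barrier, counted from the separated molecules, by 9.6 kcal/mol. With the basis set exchanged, going from B3LYP-D3(BJ)/def2-SVP to B3LYP/6-31G(d)//B3LYP-D3(BJ)/def2-SVP, in electronic energy in the gas phase, raises the barrier, counted from the separated molecules, by 8.5 kcal/mol (this shift includes the effect of dropping the dispersion correction). With that basis set kept and another functional in place, going from B3LYP-D3(BJ)/def2-SVP to M06-2X/6-31G(d)//B3LYP-D3(BJ)/def2-SVP, in electronic energy in the gas phase, moves the barrier, counted from the separated molecules, by 0.2 kcal/mol, which counts as about the same.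

How high, then, is the barrier at each level? The level of the optimisation yields a 9.2 kcal/mol barrier in electronic energy above the separated molecules at B3LYP-D3(BJ)/def2-SVP in the gas phase. In the order of the shifts, the single points start with an 18.8 kcal/mol barrier in electronic energy above the separated molecules at B3LYP/def2-SVP//B3LYP-D3(BJ)/def2-SVP in the gas phase. Next stands a 17.7 kcal/mol barrier in electronic energy above the separated molecules at B3LYP/6-31G(d)//B3LYP-D3(BJ)/def2-SVP in the gas phase. The remaining single point gives a 9.0 kcal/mol barrier in electronic energy above the separated molecules at M06-2X/6-31G(d)//B3LYP-D3(BJ)/def2-SVP in the gas phase.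

What energy lies between the two sides of the step at these same levels? The level of the optimisation yields a -22.9 kcal/mol reaction energy in electronic energy between the separate, relaxed molecules of the two sides at B3LYP-D3(BJ)/def2-SVP in the gas phase. The single points, in the same order, start with a -13.8 kcal/mol reaction energy in electronic energy between the separate, relaxed molecules of the two sides at B3LYP/def2-SVP//B3LYP-D3(BJ)/def2-SVP in the gas phase. Next stands a -15.3 kcal/mol reaction energy in electronic energy between the separate, relaxed molecules of the two sides at B3LYP/6-31G(d)//B3LYP-D3(BJ)/def2-SVP in the gas phase. The remaining single point gives a -29.4 kcal/mol reaction energy in electronic energy between the separate, relaxed molecules of the two sides at M06-2X/6-31G(d)//B3LYP-D3(BJ)/def2-SVP in the gas phase.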